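Groups at the reacting atoms, straight off the drawing: `CC(=O)N(C)[C:6]1=[C:7](C)[CH2:8][CH:2]=[CH:11][CH2:4]1>>CC(=O)N(C)[c:6]1[c:7](C)[cH:8][cH:2][cH:11][cH:4]1.[H][H]`. As drawn, from left to right, this step is a loss of dihydrogen from a cyclohexa-1,4-diene to an arene. The ring of the reactant has six carbons, with drawn double bonds C6-C7 and C2-C11. C8 and C4 are its two saturated positions, opposite each other in the ring, and each is a methylene. H8 is one of the two hydrogens on C8, and H4 is one of the two on C4. Next to C8 stand C7, which bears a methyl group, and C2, which bears one hydrogen. Next to C4 stand C11, which bears one hydrogen, and C6, which bears the amide nitrogen. That nitrogen carries a methyl group and an acetyl group. As drawn, H8-C8 breaks, C4-H4 breaks and H8-H4 forms, giving dihydrogen, `[H][H]`. C8 and C4 each end up with one hydrogen in the arene `CC(=O)N(C)[c:6]1[cH:4][cH:11][cH:2][cH:8][c:7]1C`. C8-C7, C8-C2, C6-C4 and C4-C11, drawn single in the reactant, gain double-bond character in the arene ring. C7-C6 and C11-C2, drawn double in the reactant, become ring bonds of the arene. The structures are the gas-phase ones throughout, and a solvent model is laid on them in single-point calculations; every barrier here is an electronic energy at B3LYP-D3(BJ)/def2-SVP; each barrier stands above the reactant at its lowest located minimum. From the gas phase to a conductor-like polarizable continuum model of acetonitrile this step's barrier goes from 47.0 kcal/mol to 47.1 kcal/mol: a change of +0.1 kcal/mol. Among the steps counted for the class, 117 in all, the median shift of the barrier is -0.3 kcal/mol; eight of ten lie between -0.5 kcal/mol and -0.1 kcal/mol; this step is one of the counted; it lies above that span. With a further step of the class in view, the estimate of the barrier in the conductor-like model of acetonitrile is the value in the gas phase less 0.3 kcal/mol; the margin on that is 0.2 kcal/mol, the span's greatest distance from the median; the margin tells how well the one medium's barrier can stand in for the other's, nothing on the continuum model's accuracy; the margin of this class is larger than half of its median shift (0.2 kcal/mol against 0.3 kcal/mol): in eight of ten counted steps the barrier shifts the same way, by -0.5 kcal/mol at one end and -0.1 kcal/mol at the other. Taking this step as the case, 47.0 kcal/mol less 0.3 kcal/mol is 46.7 kcal/mol; in the conductor-like model of acetonitrile the calculation finds 47.1 kcal/mol, so that 0.4 kcal/mol lies between the two, outside the margin; without the 0.3 kcal/mol of the rule the gap is 0.1 kcal/mol, the smaller of the two: here the 0.3 kcal/mol takes the estimate further off.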